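Which bonds change in the step `[CH2:2]=[O+:6][O-:7].FC(F)C[OH:8]>>FC(F)C[O:8][CH2:2][O:6][OH:7]`, and what stands at the reacting atoms on each side?

C2-O8 and O7-H8 have to be made, and O8-H8 has to be broken.

The step drawn here, read from left to right, is an addition of the O-H bond of a single water or alcohol molecule across a carbonyl oxide, computed in the gas phase.

The left side holds two molecules. The carbonyl oxide `[CH2:2]=[O+:6][O-:7]` is a chain of three heavy atoms: C2 carries two hydrogens and a double bond to O6, O6 carries the formal positive charge, and the terminal O7 carries the formal negative charge. The alcohol `FC(F)C[OH:8]` has its hydroxyl group on a methylene carbon, and the neighbouring carbon carries two fluorine atoms and one hydrogen. The right side holds one molecule, the hydroperoxide `FC(F)C[O:8][CH2:2][O:6][OH:7]`, with no formal charges. In it C2-O6 drops to a single bond, and C2 is a methylene carbon between two oxygens, O6 and O8. O8 carries the difluoroethyl group.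

Both levels are run on one set of geometries, from B3LYP-D3(BJ)/def2-SVP; reaction energies are differences between the separate, relaxed molecules of the two sides; the energies are electronic, in the gas phase.

At B3LYP/def2-SVP this step's reaction energy is -51.8 kcal/mol; at B3LYP-D3(BJ)/def2-SVP it is -55.1 kcal/mol: a shift of -3.3 kcal/mol.

For this class (95 counted steps), the same change of level shifts the reaction energy by -4.5 kcal/mol in the median, by -6.9 kcal/mol to -2.8 kcal/mol in eight of ten; this step is among those counted and lies inside that span.

Given a further step of the class, take 4.5 kcal/mol off its reaction energy at B3LYP/def2-SVP to estimate the one at B3LYP-D3(BJ)/def2-SVP, give or take 2.4 kcal/mol, that span's farthest reach from its median; such a margin covers the move from one level to the other and says nothing of the error left at the second.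

This step by the rule: -51.8 kcal/mol less 4.5 kcal/mol comes to -56.3 kcal/mol; the value computed at B3LYP-D3(BJ)/def2-SVP is -55.1 kcal/mol, a gap of 1.2 kcal/mol, inside the margin.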